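In `C/[N+:2]([O-:6])=[CH:8]/C1CC1.C[C:1](C(F)F)=[CH2:5]>>C[N:2]1[O:6][CH2:5][C@:1](C)(C(F)F)[C@@H:8]1C1CC1`, the nitrone carries a cyclopropyl group and a hydrogen on C8, while N2 bears a methyl group and O6, with the formal positive charge on N2 and the formal negative charge on O6. The alkene has an unsubstituted methylene end at C5, and its other carbon, C1, holds a methyl group and a difluoromethyl group. C8 is joined to C1 and O6 to C5, so two bonds form and a five-membered ring closes, with N2 as its fifth atom. C8-N2 drops to a single bond, and C1-C5 drops to a single bond. In the product, C1 stands next to C8, and the cyclopropyl group remains on C8. The step drawn here, read from left to right, is a 1,3-dipolar cycloaddition of a nitrone to an alkene.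

The saddle point, which has the endo shape, and the minima on both sides were optimised at B3LYP-D3(BJ)/def2-SVP in the gas phase. Every other level here is a single point on those structures. How high is the barrier, what is the reaction energy, and how far do these numbers differ from level to level? Unless the sentence names something else, read every energy as electronic energy at B3LYP-D3(BJ)/def2-SVP in the gas phase and every barrier as measured from the separated molecules. The calculation finds a barrier of 10.5 kcal/mol at B3LYP-D3(BJ)/def2-SVP in the gas phase, in electronic energy, above the separated molecules. For the whole step, the geometry's own level gives a reaction energy of -28.6 kcal/mol at B3LYP-D3(BJ)/def2-SVP in the gas phase, in electronic energy, between the separate, relaxed molecules of the two sides.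

The first single point keeps the functional and changes the basis set, to B3LYP-D3(BJ)/def2-TZVP. Here the step has a barrier of 18.0 kcal/mol at B3LYP-D3(BJ)/def2-TZVP//B3LYP-D3(BJ)/def2-SVP in the gas phase, in electronic energy, above the separated molecules. Its balance is a reaction energy of -18.5 kcal/mol at B3LYP-D3(BJ)/def2-TZVP//B3LYP-D3(BJ)/def2-SVP in the gas phase, in electronic energy, between the separate, relaxed molecules of the two sides. In electronic energy in the gas phase, the change from B3LYP-D3(BJ)/def2-SVP to B3LYP-D3(BJ)/def2-TZVP//B3LYP-D3(BJ)/def2-SVP raises the barrier, counted from the separated molecules, by 7.5 kcal/mol.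

Another functional enters with two basis sets, M06-2X/6-31G(d) and M06-2X/6-311+G(d,p). The first of this pair gives a barrier of 10.9 kcal/mol at M06-2X/6-31G(d)//B3LYP-D3(BJ)/def2-SVP in the gas phase, in electronic energy, above the separated molecules, and the step's balance is a reaction energy of -39.1 kcal/mol at M06-2X/6-31G(d)//B3LYP-D3(BJ)/def2-SVP in the gas phase, in electronic energy, between the separate, relaxed molecules of the two sides. In electronic energy in the gas phase, the change from B3LYP-D3(BJ)/def2-SVP to M06-2X/6-31G(d)//B3LYP-D3(BJ)/def2-SVP moves the barrier, counted from the separated molecules, by 0.4 kcal/mol: the two values count as about the same. The second of the pair gives a barrier of 14.7 kcal/mol at M06-2X/6-311+G(d,p)//B3LYP-D3(BJ)/def2-SVP in the gas phase, in electronic energy, above the separated molecules, and the balance is a reaction energy of -32.6 kcal/mol at M06-2X/6-311+G(d,p)//B3LYP-D3(BJ)/def2-SVP in the gas phase, in electronic energy, between the separate, relaxed molecules of the two sides. In electronic energy in the gas phase, the change from B3LYP-D3(BJ)/def2-SVP to M06-2X/6-311+G(d,p)//B3LYP-D3(BJ)/def2-SVP raises the barrier, counted from the separated molecules, by 4.2 kcal/mol.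

The remaining two levels, PBE0-D3(BJ)/def2-TZVP and ωB97M-V/def2-TZVP, return to the basis set of the first single point with two further functionals. The first of these has a barrier of 16.1 kcal/mol at PBE0-D3(BJ)/def2-TZVP//B3LYP-D3(BJ)/def2-SVP in the gas phase, in electronic energy, above the separated molecules, and the step's balance is a reaction energy of -27.5 kcal/mol at PBE0-D3(BJ)/def2-TZVP//B3LYP-D3(BJ)/def2-SVP in the gas phase, in electronic energy, between the separate, relaxed molecules of the two sides. In electronic energy in the gas phase, the change from B3LYP-D3(BJ)/def2-SVP to PBE0-D3(BJ)/def2-TZVP//B3LYP-D3(BJ)/def2-SVP raises the barrier, counted from the separated molecules, by 5.6 kcal/mol. The second has a barrier of 16.5 kcal/mol at ωB97M-V/def2-TZVP//B3LYP-D3(BJ)/def2-SVP in the gas phase, in electronic energy, above the separated molecules, and the balance is a reaction energy of -31.3 kcal/mol at ωB97M-V/def2-TZVP//B3LYP-D3(BJ)/def2-SVP in the gas phase, in electronic energy, between the separate, relaxed molecules of the two sides. In electronic energy in the gas phase, the change from B3LYP-D3(BJ)/def2-SVP to ωB97M-V/def2-TZVP//B3LYP-D3(BJ)/def2-SVP raises the barrier, counted from the separated molecules, by 6.0 kcal/mol. Endo and exo go by the alkene's methyl group here, and not by its difluoromethyl group.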